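`FC(F)[C@@:3]12O[C@@H:1]([CH:8]=[CH:5]1)[C:6](C(F)(F)F)=[C:9]2C(F)(F)F>>FC(F)[c:3]1o[cH:1][c:6](C(F)(F)F)[c:9]1C(F)(F)F.[CH:5]#[CH:8]`

`FC(F)(F)[C:6]1=[C:9](C(F)(F)F)[C@:3]2(c3ccc(Br)cc3)O[C@H:1]1[CH:8]=[CH:5]2>>FC(F)(F)[c:6]1[c:9](C(F)(F)F)[c:3](-c2ccc(Br)cc2)o[cH:1]1.[CH:5]#[CH:8]`

The two reactions drawn here belong to one class: read from left to right, each is a retro-Diels-Alder loss of an alkyne from a 7-oxanorbornadiene to a furan.

In the difluoromethyl member and the 4-bromophenyl member alike, the reactant is a bicycle with two bridgehead carbons, C1 and C3, joined by three bridges. One bridge is a single oxygen atom. The second is the pair C5 and C8, linked by a double bond, with one hydrogen atom on each carbon; C5 is bonded to C3 and C8 to C1. The third is the pair C6 and C9, also linked by a double bond, with a trifluoromethyl group on each carbon; C9 is bonded to C3 and C6 to C1. C1 carries a hydrogen atom in both members.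

Two bonds break in each reaction, C3-C5 and C1-C8, and the drawing shows no new bond between atoms that were apart. Within the remaining framework, C3-C9 rises to a double bond, C6-C1 rises to a double bond, C9-C6 drops to a single bond, and C5-C8 rises to a triple bond. The products are acetylene, built from C5 and C8, and a furan, whose five-membered ring holds the oxygen atom, C1, C6, C9 and C3.

The one group that differs stands on C3: a difluoromethyl group in the difluoromethyl member, a 4-bromophenyl group in the 4-bromophenyl member. C3 loses a bond in the reaction, so the changed group sits directly on a reacting atom. In the furan it stays on C3, beside the ring oxygen.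

A gap is called only where it is larger than 1.0 kcal/mol; the kind of energy and the level stay the same throughout: electronic energy, at B3LYP-D3(BJ)/def2-SVP; the geometries come from the gas phase for both media; the two barriers have the same kind of zero: the reactant at its lowest located minimum.

The difluoromethyl member comes to a barrier of 37.0 kcal/mol in the gas phase, the 4-bromophenyl member to one of 33.9 kcal/mol: the two lie 3.1 kcal/mol apart, and the 4-bromophenyl member has the lower barrier.

In a conductor-like polarizable continuum model of acetonitrile the calculation gives 36.8 kcal/mol for the difluoromethyl member and 34.1 kcal/mol for the 4-bromophenyl member; the gap is 2.7 kcal/mol, and the lower barrier is the 4-bromophenyl member's.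

The difluoromethyl member's barrier moves by -0.2 kcal/mol from the gas phase to the conductor-like model of acetonitrile, the 4-bromophenyl member's by +0.2 kcal/mol; with its sign, as the 4-bromophenyl member's barrier less the difluoromethyl member's, the gap reads -3.1 kcal/mol and then -2.7 kcal/mol: a move of 0.4 kcal/mol.

With 202 pairs of 157 reactions of this class counted, by size, the median move is 0.2 kcal/mol for a barrier and 0.3 kcal/mol for a gap, and eight gaps of ten move by 0.5 kcal/mol or less; the order that is called in the gas phase, in 95 pairs, stands in the conductor-like model of acetonitrile in 90, is turned round in none and is too close to call in 5; the count takes in this pair too.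

When a further pair of the class is taken up, take the gap in the gas phase as the estimate of the gap in the conductor-like model of acetonitrile, usually to within 0.5 kcal/mol; a single barrier moves no further here than a gap: 0.2 kcal/mol in the median against 0.3 kcal/mol; none of these numbers says how accurate the continuum model is.

Here the gap moves by 0.4 kcal/mol, which is within the allowance of 0.5 kcal/mol; the pair's order holds: the 4-bromophenyl member has the lower barrier in the gas phase and in the conductor-like model of acetonitrile.

How often such an estimate holds was counted on some computed cases of the class; for further cases it may hold less often.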